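`CC(C)(C)[CH:3]=[C:8]=O.O=[C:7]=[CH:9]F`

What changes, bond by bond, between the two sides of this step? A tert-butyl group sits on C3 of `CC(C)(C)[CH:3]=[C:8]=O`, and a fluorine atom sits on C9 of `O=[C:7]=[CH:9]F`; C3 and C9 each also carry one hydrogen. The carbon next to each, C8 beside C3 and C7 beside C9, is the central ketene carbon and carries an oxygen. Written as one equation, the step is `CC(C)(C)[CH:3]=[C:8]=O.O=[C:7]=[CH:9]F>>CC(C)(C)[C@@H:3]1[C:8](=O)[C@@H:9](F)[C:7]1=O`. The step drawn here, read from left to right, is a [2+2] cycloaddition of two ketenes to a cyclobutane-1,3-dione.

The left side therefore holds tert-butylketene and fluoroketene, each with one substituent on its terminal carbon. The right side holds one molecule, `CC(C)(C)[C@@H:3]1[C:8](=O)[C@@H:9](F)[C:7]1=O`, a four-membered carbocycle with its two carbonyl groups on opposite corners. Two bonds form, and each joins the terminal carbon of one ketene to the central carbon of the other. C3-C7 closes between the carbon bearing the tert-butyl group and the central carbon of fluoroketene. C8-C9 closes between the central carbon of tert-butylketene and the carbon bearing fluorine. C3-C8 drops to a single bond. C9-C7 drops to a single bond. C3 and C9 are the two substituted ring carbons, and the drawing of the product fixes the configuration at each of them.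

Both reaction energies are differences between the separate, relaxed molecules of the two sides, product side less reactant side; geometries, harmonic frequencies and energies are all computed at B3LYP-D3(BJ)/def2-SVP in the gas phase; throughout this class two molecules become one. A correction of +3.7 kcal/mol leads from this step's reaction energy of -38.3 kcal/mol in electronic energy to -34.6 kcal/mol with zero-point energy. Joining two molecules into one turns part of their free motion into vibrations; each vibration holds zero-point energy even at absolute zero, and the product side carries more of that energy. Over 22,029 computed steps of every class in which two molecules become one (up to 28 non-hydrogen atoms), the corrections have their median at +4.5 kcal/mol; +3.4 kcal/mol to +5.6 kcal/mol holds four in five; for a similar step of a class not counted here: add 4.5 kcal/mol to its electronic reaction energy; margin 1.1 kcal/mol. That margin comes from the classes counted, most of them cycloadditions, and holds less often outside them. Narrowed to this class (52 counted steps) the median correction is +3.4 kcal/mol and four in five fall between +3.2 kcal/mol and +3.7 kcal/mol; this step lies at the upper end of that range. The reaction energy with zero-point energy of a further step of this class is estimated by its electronic reaction energy plus 3.4 kcal/mol, the margin being 0.3 kcal/mol, as far as that range reaches from the median; what the margin covers is the correction's spread, not the error of a reaction energy. This step by the coarser rule: -33.8 kcal/mol, against -34.6 kcal/mol from the calculation, a gap of 0.8 kcal/mol, inside that rule's margin of 1.1 kcal/mol. Worked with the class's median, -38.3 kcal/mol plus 3.4 kcal/mol comes to -34.9 kcal/mol, 0.3 kcal/mol from the computed -34.6 kcal/mol, inside the class's margin of 0.3 kcal/mol; of the two the class's rule lands nearer.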